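Notes to self on the oxygen shift in `C#CCOCC`. What the forecaster could see: the two drawn structures, the list of bonds that change, and the level and medium that were asked for. What it could not see: any number from the calculation, neither a distance nor an energy.

The structures themselves, as `CC[O:4][CH2:3][C:6]#[CH:1]>>CC[O:4][CH:1]=[C:6]=[CH2:3]`. In the reactant O4 carries an ethyl group and is bonded to the methylene carbon C3; C3 is bonded to C6, and C6 has a triple bond to the terminal carbon C1. In the product `[CH2:3]=[C:6]=[CH:1][O:4]CC` the oxygen stands on C1, and C6 is the middle carbon of two cumulated double bonds. So O4-C1 forms and O4-C3 breaks. C6-C1 drops to a double bond, and C3-C6 rises to a double bond. Nothing is expelled: one molecule in, one molecule out. The reacting atoms O4, C3, C6 and C1 make a ring of four atoms at the transition state.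

Now the forecast. The forecaster pictured the oxygen bridging the two outer carbons above the middle one. It reasoned that holding partial bonds to two carbons separated by a third would be geometrically awkward, and that the orbital overlap in such a four-membered arrangement would be poor. It thought that an oxygen lone pair could engage the new carbon while the old bond still holds, and it expected this to soften the cost compared with a migrating hydrogen or alkyl group. Even so, the forecaster expected a very high barrier. On position, the forecaster judged the two sides to be close in energy, and it argued that the cost of making the allene would be repaid by putting the oxygen on an unsaturated carbon. From that the forecaster concluded that a symmetric-looking migration should have a central transition state. It expected the two carbon-oxygen contacts to be of equal length there, both stretched well beyond a normal single bond.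

Next, what the calculation gives, geometry before energy. For reference, the calculation gives an O4-C3 distance of 1.40 Å in the reactant as the data set optimised it and an O4-C1 distance of 1.36 Å in the product as the data set optimised it. The saddle point shows 1.55 Å for O4-C1 and 1.73 Å for O4-C3 at the transition state. For the bond orders a convention is needed: bond orders are Wiberg bond orders in the IAO basis and charges are IAO charges, at B3LYP-D3(BJ)/def2-SVP on the data set's geometries. With it the calculation gives an O4-C1 bond order of 0.74 at the transition state and an O4-C3 bond order of 0.56. The carbon frame shows a C6-C1 bond order of 1.96 and a C3-C6 bond order of 1.25. On how far each carbon-oxygen bond has come: O4-C1 stands at 71% of its change in bond order, and O4-C3 stands at 43% of its change in bond order. As a mean, on average the two forming and breaking bonds stand at 57% of their change in bond order. The calculation also gives a synchronicity of 0.76 at the transition state.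

For the energies, the convention: the level is ωB97X-D3/def2-TZVP in the gas phase and the energies are given in electronic energy with zero-point energy, unless something else is named; a barrier is counted from the reactant as the data set optimised it. The energies at ωB97X-D3/def2-TZVP are those of the data set of Grambow, Pattanaik and Green; the set checked that the motion of the imaginary mode fits the bonds that change and reports no path followed down from the saddle point; bond orders, charges and any energy named at B3LYP-D3(BJ)/def2-SVP are ours, on the data set's geometries. The calculation gives a barrier of 66.7 kcal/mol in electronic energy with zero-point energy at ωB97X-D3/def2-TZVP in the gas phase (above the reactant as the data set optimised it). Between the two sides it gives a reaction energy of -3.8 kcal/mol in electronic energy with zero-point energy at ωB97X-D3/def2-TZVP in the gas phase (between the two sides as the data set optimised them). At this level the calculation makes the shift somewhat more downhill than the forecaster's guess that the two sides would be close in energy. For the way back it gives a reverse barrier of 70.5 kcal/mol in electronic energy with zero-point energy at ωB97X-D3/def2-TZVP in the gas phase (above the product as the data set optimised it).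

Verdicts, item by item. On the height: the blind forecast of 55.0 kcal/mol for the barrier in electronic energy with zero-point energy at ωB97X-D3/def2-TZVP in the gas phase (above the reactant as the data set optimised it) came out 11.7 kcal/mol too low. On where the saddle point stands: the blind forecast that the transition state would be central holds: this is a central transition state. On the new bond: the blind forecast of 1.95 Å for O4-C1 at the transition state came out 0.40 Å too long. On the old bond: the forecast of 1.95 Å for O4-C3 came out 0.22 Å too long.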